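`[CH3:5][OH:7].CC(C)OC[C:2](C)=[O:4]>>[CH2:5]=[O:7].CC(C)OC[C@H:2](C)[OH:4]`

`[CH3:5][OH:7].C[C:2](Cc1ccccn1)=[O:4]>>[CH2:5]=[O:7].C[C@H:2](Cc1ccccn1)[OH:4]`

The pair shown is made of two reactions of a single class: each time, from left to right as drawn, an uncatalysed transfer of two hydrogens from an alcohol to a carbonyl group.

The single change between the two structures is one group on the ketone: the isopropoxy member has an isopropoxy group, bound through its oxygen, and the 2-pyridyl member has a 2-pyridyl ring, bound through the ring carbon beside the ring nitrogen. On the left-hand side of each reaction stand methanol and that ketone; on the right-hand side stand formaldehyde and the secondary alcohol of that ketone. C5 and O7 are the carbon and oxygen of methanol, while C2 and O4 are the carbonyl carbon and oxygen of the ketone. In both members, the right-hand side has two bonds that the left-hand side lacks, H5-C2 and H7-O4. Two bonds of the left-hand side are gone, H5-C5 and O7-H7. C5-O7 rises to a double bond, and C2-O4 drops to a single bond. The changed group is on no atom whose bonds change, but it is on an atom next to one. On both sides of each reaction it is bonded to a methylene carbon, and that methylene carbon is bonded to C2.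

Both reaction energies are defined alike: the difference between the separate, relaxed molecules of the two sides, with the left-hand side subtracted; the level B3LYP-D3(BJ)/def2-SVP and electronic energy are common to the four reaction energies; lower means more negative or less positive, and a lower member is named only where the two differ by more than 1.0 kcal/mol; reactants and products keep their gas-phase structures, and the solvent model is applied to these in a single-point calculation.

In the gas phase the isopropoxy member shows a reaction energy of 4.9 kcal/mol, the 2-pyridyl member one of 3.9 kcal/mol: a difference of 1.0 kcal/mol, too close to call.

The isopropoxy member has a reaction energy of 6.4 kcal/mol in a conductor-like polarizable continuum model of acetonitrile, the 2-pyridyl member one of 5.3 kcal/mol; the 2-pyridyl member's reaction energy is the lower of the two, by 1.1 kcal/mol.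

Run the 2-pyridyl member's reaction forwards and the isopropoxy member's backwards, on paper: the energy of that exchange is the 2-pyridyl member's reaction energy less the isopropoxy member's.

Between the gas phase and the conductor-like model of acetonitrile the shifts in reaction energy are +1.5 kcal/mol for the isopropoxy member, +1.4 kcal/mol for the 2-pyridyl member: the difference goes from -1.0 kcal/mol to -1.1 kcal/mol, a change of 0.1 kcal/mol.

For this class the count runs over 242 pairs, which draw on 215 reactions: one reaction energy shifts by 0.8 kcal/mol and a pair's difference by 0.5 kcal/mol (median sizes); in eight pairs out of ten the difference changes by 1.1 kcal/mol at most; ranking is possible in the gas phase for 153 pairs: in the conductor-like model of acetonitrile the ranking comes out the same in 143, opposite in none, too close to call in 10; this pair is one of the pairs counted for the class.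

On a further pair from this class, take the difference in the conductor-like model of acetonitrile to be its value in the gas phase: within 1.1 kcal/mol of that value eight times out of ten; of the 153 ranked pairs the ranking survives in 143; for a single reaction energy the median shift is 0.8 kcal/mol: above a difference's 0.5 kcal/mol, yet under twice that; whether the continuum model is right in itself, these counts do not say.

For this pair the rule is off by 0.1 kcal/mol, a miss within the 1.1 kcal/mol that covers eight pairs in ten; in the gas phase no lower member can be named, while in the conductor-like model of acetonitrile the 2-pyridyl member lies lower.

How often such an estimate holds was counted on some computed cases of the class; for further cases it may hold less often.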